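In `F[C:8]1=[CH:12][CH2:1][CH2:13][CH:10]=[CH:6]1.N#C/[CH:9]=[CH:7]/C#N>>F[c:8]1[cH:12][cH:1][cH:13][cH:10][cH:6]1.N#C[CH2:9][CH2:7]C#N` you have to make H1-C9 and H13-C7 and break H1-C1 and C13-H13. As drawn, from left to right, this step is a transfer of two hydrogens from a dihydroarene to an alkene, drawn as one step. What are the two molecules? The first is `F[C:8]1=[CH:12][CH2:1][CH2:13][CH:10]=[CH:6]1`, a six-membered ring of carbon atoms that runs C8, C12, C1, C13, C10, C6 and back to C8. Its two double bonds are C8-C12 and C10-C6, joined through the single bond C6-C8. Fluorine stands on C8, and it is the one substituent on the ring. Where do the two hydrogens come from? C1 and C13 are neighbouring methylene carbons, joined by the single bond C1-C13. Each carries two hydrogens, and one of each pair leaves: H1 from C1, H13 from C13. The second molecule is `N#C/[CH:9]=[CH:7]/C#N`, an alkene with the double bond C9-C7. Each of these two carbons bears one hydrogen and one cyano group, and the cyano groups stand on opposite sides of C9-C7 as drawn. Where do the hydrogens land? H1 lands on C9 and the former H13 on C7. What happens to the remaining bonds? C9-C7 drops to a single bond. In the ring, the four bonds drawn single, C1-C13, C1-C12, C13-C10 and C6-C8, gain double-bond character, and the two drawn double, C8-C12 and C10-C6, lose part of theirs. What is new at the end? You have `F[c:8]1[cH:12][cH:1][cH:13][cH:10][cH:6]1`, a benzene ring with fluorine on C8 and one hydrogen on each of C1 and C13, and `N#C[CH2:9][CH2:7]C#N`, in which C9 and C7 each bear two hydrogens and a cyano group. Both barriers are electronic energies in the gas phase, counted from the separated molecules, on geometries from B3LYP-D3(BJ)/def2-SVP. +1.4 kcal/mol: by so much this step's barrier moves from M06-2X/def2-TZVP, 28.8 kcal/mol, to ωB97M-V/def2-TZVP, 30.2 kcal/mol. Among the 32 steps of its class computed alike the median move is +1.3 kcal/mol; between +0.9 kcal/mol and +1.7 kcal/mol lie eight of ten: this step lies inside that span. For a next step of this class computed alike: add the class's median to the barrier at M06-2X/def2-TZVP and allow for 0.4 kcal/mol: in eight of ten or more of these steps the sum lay that near the barrier at ωB97M-V/def2-TZVP. For this step too the sum came within the allowance: 30.1 kcal/mol, 0.1 kcal/mol from its barrier at ωB97M-V/def2-TZVP; taken as it is, the barrier at M06-2X/def2-TZVP misses that at ωB97M-V/def2-TZVP by 1.4 kcal/mol; this step is itself among the 32 steps counted.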